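`COC(=O)[C:5]1=[CH:4][CH:6]=[CH:8][CH2:9][S:7]1`

The ester group sits on C5, a ring carbon bonded to S7 and double-bonded to C4. On the other side of S7 stands C9, a methylene carbon and the one saturated atom of the ring. The step as drawn is `COC(=O)[C:5]1=[CH:4][CH:6]=[CH:8][CH2:9][S:7]1>>COC(=O)[C:5](/[CH:4]=[CH:6]\[CH:8]=[CH2:9])=[S:7]`.

What kind of step is this? As drawn, from left to right, this step is a six-electron ring opening of a 2H-thiopyran, in which the bond from sulfur to the saturated ring carbon breaks, to an open-chain thiocarbonyl compound with a cis middle double bond.

Which bonds change as drawn? S7-C9 breaks. S7-C5 rises to a double bond, C9-C8 rises to a double bond and C6-C4 rises to a double bond. C4-C5 drops to a single bond, and C8-C6 drops to a single bond.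

Which way should the energy balance go? The forecaster reasoned that a carbon-sulfur single bond is traded for a weak carbon-sulfur pi bond. The forecaster judged the thiocarbonyl group to be unstable, so the closed ring should lie lower. Conjugation with the diene and the ester group should recover part of the cost. The opening was expected to be uphill.

What should the saddle point cost? The forecaster reasoned that cyclic delocalization should stabilise the transition state. The weak carbon-sulfur bond should stretch easily. Poor pi overlap at sulfur should push the transition state late.

How high is the saddle point? The setting, unless another is named: electronic energy, ωB97M-V/def2-TZVP//B3LYP-D3(BJ)/def2-SVP, the gas phase, with a barrier measured from the reactant at its lowest located minimum. The ring opening faces a barrier that comes to 35.8 kcal/mol above the reactant at its lowest located minimum, in electronic energy at ωB97M-V/def2-TZVP//B3LYP-D3(BJ)/def2-SVP in the gas phase. The blind forecast of 27.0 kcal/mol for the barrier in electronic energy above the reactant at its lowest located minimum at ωB97M-V/def2-TZVP//B3LYP-D3(BJ)/def2-SVP in the gas phase was 8.8 kcal/mol too low.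

What happens to that barrier when the bare electronic energy gives way to other kinds of energy? With zero-point energy, the step shows a barrier that comes to 34.4 kcal/mol above the reactant at its lowest located minimum, in electronic energy with zero-point energy at ωB97M-V/def2-TZVP//B3LYP-D3(BJ)/def2-SVP in the gas phase. Enthalpy gives a barrier that comes to 34.5 kcal/mol above the reactant at its lowest located minimum, in enthalpy at ωB97M-V/def2-TZVP//B3LYP-D3(BJ)/def2-SVP in the gas phase. Harmonic free energy gives a barrier that comes to 34.1 kcal/mol above the reactant at its lowest located minimum, in free energy (harmonic, 1 atm) at ωB97M-V/def2-TZVP//B3LYP-D3(BJ)/def2-SVP in the gas phase. Treating the low modes after Grimme yields a barrier that comes to 34.3 kcal/mol above the reactant at its lowest located minimum, in free energy (low modes after Grimme, 1 atm) at ωB97M-V/def2-TZVP//B3LYP-D3(BJ)/def2-SVP in the gas phase.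

A standard state is the reference concentration to which the free energy of a dissolved species is referred. The molar standard state brings a barrier that comes to 34.1 kcal/mol above the reactant at its lowest located minimum, in free energy (harmonic, 1 M) at ωB97M-V/def2-TZVP//B3LYP-D3(BJ)/def2-SVP in the gas phase and a barrier that comes to 34.3 kcal/mol above the reactant at its lowest located minimum, in free energy (low modes after Grimme, 1 M) at ωB97M-V/def2-TZVP//B3LYP-D3(BJ)/def2-SVP in the gas phase.

What do other levels of theory say about the same geometries? The barrier in electronic energy above the reactant at its lowest located minimum in the gas phase, always with the saddle point and the minima on both sides as optimised at B3LYP-D3(BJ)/def2-SVP, comes to 28.5 kcal/mol at B3LYP-D3(BJ)/def2-SVP, 34.5 kcal/mol at M06-2X/6-31G(d), 34.0 kcal/mol at PBE0-D3(BJ)/def2-TZVP, 33.8 kcal/mol at ωB97X-D/6-311+G(d,p) and 35.8 kcal/mol at ωB97M-V/def2-TZVP. Taken singly, in electronic energy in the gas phase, the change from B3LYP-D3(BJ)/def2-SVP to M06-2X/6-31G(d)//B3LYP-D3(BJ)/def2-SVP raises the barrier, counted from the reactant at its lowest located minimum, by 6.0 kcal/mol. Next, in electronic energy in the gas phase, the change from B3LYP-D3(BJ)/def2-SVP to PBE0-D3(BJ)/def2-TZVP//B3LYP-D3(BJ)/def2-SVP raises the barrier, counted from the reactant at its lowest located minimum, by 5.5 kcal/mol. In the same way, in electronic energy in the gas phase, the change from B3LYP-D3(BJ)/def2-SVP to ωB97X-D/6-311+G(d,p)//B3LYP-D3(BJ)/def2-SVP raises the barrier, counted from the reactant at its lowest located minimum, by 5.3 kcal/mol.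

Where does the step lead? The opening costs a reaction energy that comes to 25.3 kcal/mol between the reactant and the product, each at its lowest located minimum, in electronic energy at ωB97M-V/def2-TZVP//B3LYP-D3(BJ)/def2-SVP in the gas phase. The blind forecast of 10.0 kcal/mol for the reaction energy in electronic energy between the reactant and the product, each at its lowest located minimum at ωB97M-V/def2-TZVP//B3LYP-D3(BJ)/def2-SVP in the gas phase was 15.3 kcal/mol too low. The path carries a reaction energy that comes to 30.7 kcal/mol between the minima at the two ends of the path, in electronic energy at ωB97M-V/def2-TZVP//B3LYP-D3(BJ)/def2-SVP in the gas phase. It also shows a reaction energy that comes to 24.9 kcal/mol between the minima at the two ends of the path, in electronic energy at B3LYP-D3(BJ)/def2-SVP in the gas phase.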